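`CC(C)(C)[C@@H:4]1[CH:7]=[CH:9][CH2:3][S:1]1(=O)=O`

Two bonds have to break, C4-S1 and C3-S1, in this reaction: `CC(C)(C)[C@@H:4]1[CH:7]=[CH:9][CH2:3][S:1]1(=O)=O>>CC(C)(C)/[CH:4]=[CH:7]\[CH:9]=[CH2:3].O=[S:1]=O`. The step drawn here, read from left to right, is a cheletropic loss of sulfur dioxide from a 3-sulfolene to a diene. The starting material `CC(C)(C)[C@@H:4]1[CH:7]=[CH:9][CH2:3][S:1]1(=O)=O` is a five-membered ring made up of S1, C4, C7, C9 and C3. S1 is bonded to C4 and C3 and carries two oxygens, each drawn with a double bond. C4 is a stereocentre with one hydrogen and a tert-butyl group, and C3 is a methylene carbon. C7 and C9 carry one hydrogen each and share the one carbon-carbon double bond of the ring. S1 leaves with its two oxygens as `O=S=O`. The carbon part leaves as the open-chain diene `[CH2:3]=[CH:9]/[CH:7]=[CH:4]\C(C)(C)C`. C4-C7 rises to a double bond, C9-C3 rises to a double bond, and C7-C9 drops to a single bond. The new double bond at C4 is drawn cis, with the tert-butyl group and C9 on the same side, and C3 is now a methylene end. In this class one molecule passes through the saddle point; its barriers here are measured from the reactant at its lowest located minimum, at B3LYP-D3(BJ)/def2-SVP, gas phase, on that level's own geometries and harmonic frequencies. A barrier with zero-point energy is the electronic barrier plus the change in the energy that vibrations retain at absolute zero. A correction of -1.8 kcal/mol leads from this step's barrier of 27.3 kcal/mol in electronic energy to 25.5 kcal/mol with zero-point energy. 488 steps counted for the class: a median correction of -2.0 kcal/mol, four in five between -2.2 kcal/mol and -1.7 kcal/mol; this step's correction lies inside that range. To estimate a further step of this class, take 2.0 kcal/mol off its electronic barrier and expect to be within 0.3 kcal/mol, as for at least four in five counted steps. What the median correction gives here, 25.3 kcal/mol, misses the computed 25.5 kcal/mol by 0.2 kcal/mol: inside the margin. With the geometries unchanged, a better level, ωB97M-V/def2-TZVP, gives this step an electronic barrier of 42.0 kcal/mol.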